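The bond we have to make in `C[C:3](/[CH:9]=[C:5](/c1ccccc1F)[CH:7]=[CH2:2])=[C:1]=O>>C[C:3]1=[CH:9][C:5](c2ccccc2F)=[CH:7][CH2:2][C:1]1=O` is C1-C2, and the drawing has no bond that breaks. So we start at its two atoms. C1 is the ketene carbon, double-bonded to oxygen on one side and to C3 on the other. C2 is the methylene end of the chain, double-bonded to C7. Between them runs the chain C3, C9, C5, C7: C3 carries the methyl group, C5 carries the fluorophenyl group, and C9 and C7 each carry one hydrogen. The methyl group and the fluorophenyl group keep their places on both sides of the drawing.

Reading the two sides of the drawing against each other, C1-C3 drops to a single bond, C3-C9 rises to a double bond, C9-C5 drops to a single bond, C5-C7 rises to a double bond, and C7-C2 drops to a single bond. C1 ends up bonded to C3, to C2 and to the oxygen. Counting carbon-carbon double bonds, the drawing has three in the reactant and two in the product. The drawn product `CC1=CC(c2ccccc2F)=CCC1=O` is a six-membered ring with a ketone group. The step drawn here, read from left to right, is a six-electron ring closure of a dienylketene to a cyclohexa-2,4-dienone.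

We want figures on the board now, and they need two conventions. Energies are given in electronic energy at B3LYP-D3(BJ)/def2-SVP in the gas phase, unless something else is named, and a barrier is counted from the minimum at the reactant end of the path. By bond order is meant the Wiberg bond order in the IAO basis, by charge the IAO charge.

Now we follow the path from the reactant end to the product end, with the chalk on C1-C2. Where does the transition state lie? The transition state comes at 37% of the stretch of the path in which the bonds change. The bond to look at is C1-C2, between the ketene carbon and the methylene end. In the calculation, 37% into the stretch of the path in which the bonds change, the electronic energy at B3LYP-D3(BJ)/def2-SVP in the gas phase stands at 6.0 kcal/mol above the minimum at the reactant end of the path; C1-C2 is 2.23 Å long (bond order 0.26).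

How high is the barrier? The calculation gives a barrier in electronic energy above the minimum at the reactant end of the path at B3LYP-D3(BJ)/def2-SVP in the gas phase that comes to 6.0 kcal/mol. Beside it stands a barrier in electronic energy above the minimum at the reactant end of the path at ωB97M-V/def2-TZVP//B3LYP-D3(BJ)/def2-SVP in the gas phase that comes to 9.5 kcal/mol.

How far has the change of the bonds come at the transition state? Judged by how far the bond change has come at the transition state, 25% (under 40% early, over 60% late), the transition state is early; the per cent of the stretch says where it lies on the way, which is another measure. Along the path the bonds change in one stage.

At what point of the stretch has C1-C2 gone through the middle of its change? C1-C2 is half changed at 55% of the stretch of the path in which the bonds change.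

We go on along the path and stay with C1-C2. On the computed path, 74% into the stretch of the path in which the bonds change, the electronic energy at B3LYP-D3(BJ)/def2-SVP in the gas phase stands at 8.5 kcal/mol below the minimum at the reactant end of the path; C1-C2 is 1.85 Å long (bond order 0.75). The point at 74% of that stretch is not the path's end: its energy stands 25.1 kcal/mol above the minimum at the product end of the path. The step is computed to have a reaction energy in electronic energy between the minima at the two ends of the path at B3LYP-D3(BJ)/def2-SVP in the gas phase that comes to -33.6 kcal/mol.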